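`C[C@@H](O)C[CH2:7][OH:5]`

Study notes, one step of a diol. C7 is the end carbon of a four-carbon chain. It bears two hydrogens, one of them H7, and the hydroxyl oxygen O5, which carries H5. Next to C7 stands a methylene group, and beyond that a stereocentre bearing a methyl group and a second hydroxyl group. Drawn in full, the step is `C[C@@H](O)C[CH2:7][OH:5]>>C[C@@H](O)C[CH:7]=[O:5].[H][H]`. The class of this step gathers steps that start from one molecule, drawn from two public data sets and recomputed alike, in each of which, as here, a hydrogen-hydrogen bond forms, a carbon-hydrogen bond breaks, a hydrogen-oxygen bond breaks and a carbon-oxygen single bond becomes a double bond. The sorting looks at the changing bonds and at which of them share an atom, at nothing beyond in the molecule; the members hold up to 9 non-hydrogen atoms. The reactant, `C[C@@H](O)C[CH2:7][OH:5]`, is one molecule holding a primary and a secondary alcohol, and the primary one is the reacting end. Both hydrogens that leave come from neighbouring atoms: C7-H7 breaks at the carbon and O5-H5 breaks at the oxygen. These two hydrogens stay with each other, as H7-H5 forms, and no partner molecule takes part. At the saddle point C7, O5, H5 and H7 make up a ring of four atoms. What is new in the product `C[C@@H](O)C[CH:7]=[O:5]` is the aldehyde end: C7-O5 rises to a double bond, C7 now bears one hydrogen and O5 bears none. The other product, `[H][H]`, is the hydrogen molecule made of H5 and H7. Electronic energies in the gas phase, barriers from the minimum at the reactant end of the path; both levels on geometries from B3LYP-D3(BJ)/def2-SVP. From M06-2X/def2-TZVP to ωB97M-V/def2-TZVP this step's barrier goes from 89.2 kcal/mol to 87.7 kcal/mol: by -1.5 kcal/mol. Among the 106 steps of its class computed alike the median move is -1.8 kcal/mol; between -2.7 kcal/mol and -1.4 kcal/mol lie eight of ten: this step lies inside that span. For a next step of this class computed alike, add the class's median to its barrier at M06-2X/def2-TZVP and allow 0.9 kcal/mol either way for the barrier at ωB97M-V/def2-TZVP: of the steps counted, eight of ten or more bear that out. Taken as it is, this step's barrier at M06-2X/def2-TZVP misses the one at ωB97M-V/def2-TZVP by 1.5 kcal/mol; with the median added the sum reads 87.4 kcal/mol and misses by 0.3 kcal/mol: within the allowance. This step belongs to the 106 steps counted.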